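Start with what hangs on the reacting atoms. In the azide, `Fc1ccc([N:8]=[N+:9]=[N-:3])cc1`, the chain of three nitrogens runs N8, N9, N3. N8 carries the aryl ring, a benzene ring with one fluorine para to the azide group. N9 is the inner nitrogen, with the formal plus charge, and N3 is the bare terminal nitrogen, with the formal minus charge and no substituent.

The partner, `C[C:6]1=[CH:5]C1`, is a three-membered carbon ring with its double bond between C5 and C6. C6 carries a methyl group and no hydrogen. C5 carries one hydrogen. The third ring atom is a methylene carbon joined to both C5 and C6. The two alkene carbons thus differ by the methyl group.

The azide adds across that double bond through its two end nitrogens: N8-C5 forms and N3-C6 forms, in the same step. The reacting atoms N8, N9, N3, C6 and C5 make up a ring of five atoms at the transition state. N8-N9 drops to a single bond, and C5-C6 drops to a single bond. No bond breaks outright, and N9 and N3 are drawn with a double bond between them on both sides of the arrow.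

The product is `C[C@@:6]12C[C@@H:5]1[N:8](c1ccc(F)cc1)[N:9]=[N:3]2`: two rings sharing the edge between C5 and C6. One is the three-membered carbon ring, with its methylene carbon still in place. The other is a five-membered ring of three nitrogens and two carbons. The methyl group stays on C6, which now has no hydrogen and four bonds to other heavy atoms. C5 keeps its hydrogen. The fluorinated aryl ring stays on N8, so the aryl-bearing nitrogen ends up on the carbon with the hydrogen, and the bare N3 ends up on the carbon with the methyl group.

52 reactions that we have computed ourselves make up a card of this reaction's class: each, as drawn, a 1,3-dipolar cycloaddition of an azide to an alkene, each with a path that joins its two ends; all of them pair an azide with a cyclopropene. At ωB97M-V/def2-TZVP//B3LYP-D3(BJ)/def2-SVP in the gas phase, all energies are electronic; a barrier counts from the separated molecules. On the card the middle eight tenths of the barriers run from 13.7 kcal/mol to 15.8 kcal/mol, around a median of 14.8 kcal/mol. How far such an estimate carries, the members show: left out in turn and given the median of the others, they are missed by 0.9 kcal/mol on the mean; for 90% of them the estimate lies within two kcal/mol. Made without this reaction, the estimate is 14.7 kcal/mol. The calculation gives a barrier of 15.1 kcal/mol. Against the card's middle eight tenths this barrier lies inside the span. The estimate is 0.4 kcal/mol too low; this miss is smaller than the card's mean error, 0.9 kcal/mol. At the saddle point, N8-C5: between 2.21 Å and 2.31 Å in eight of ten of the card's reactions, 2.25 Å by the card's estimate, 2.26 Å in the calculation; N3-C6: between 2.19 Å and 2.26 Å in eight of ten of the card's reactions, 2.23 Å by the card's estimate, 2.23 Å in the calculation. As judged by how far its bonds have changed, the saddle point is early.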